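`C[Si](C)(C)[C@H:5]1[C:8](=O)[CH:4]=[C:3]1CC#N>>C[Si](C)(C)/[CH:5]=[C:3](\CC#N)[CH:4]=[C:8]=O`

`COC[C:3]1=[CH:4][C:8](=O)[C@@H:5]1[Si](C)(C)C>>COC/[C:3]([CH:4]=[C:8]=O)=[CH:5]\[Si](C)(C)C`

The two reactions drawn here belong to one class: read from left to right, each is an electrocyclic ring opening of a cyclobutenone to a vinylketene.

One swap separates these two: the group on C3 is a cyanomethyl group in the cyanomethyl member and a methoxymethyl group in the methoxymethyl member. In both, a methylene carbon joins the group to C3; what hangs on that methylene is a cyano group in one and a methoxy group in the other. The rest of the drawing is shared. Each reactant is a cyclobutenone, a four-membered ring of C3, C4, C8 and C5. C8 is the carbonyl carbon, C4 carries a hydrogen and is double-bonded to C3, and C5 carries a hydrogen and a trimethylsilyl group.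

One bond breaks in both reactions: C8-C5, which opens the ring. No bond forms between atoms that were unbonded. In the same step, C3-C5 rises to a double bond, C4-C3 drops to a single bond and C8-C4 rises to a double bond. The varied group sits on C3, which is next to C5, one end of the breaking bond. C3 itself is in neither end of that bond, though both of its ring bonds change order. Each product is an open chain: the ketene unit of C8 and its oxygen is joined through C4 to C3, and C3 is double-bonded to C5, which keeps the trimethylsilyl group.

Electronic energy and the gas phase apply to every barrier here; each structure is the one optimised at B3LYP-D3(BJ)/def2-SVP, whatever the level of its energy; a gap is called only where it is larger than 1.0 kcal/mol; both members' barriers are counted from the reactant at its lowest located minimum.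

The barriers at B3LYP-D3(BJ)/def2-SVP are 25.2 kcal/mol for the cyanomethyl member and 26.0 kcal/mol for the methoxymethyl member: 0.8 kcal/mol apart, and so too close to call.

For the cyanomethyl member the barrier at ωB97M-V/def2-TZVP is 27.6 kcal/mol, for the methoxymethyl member it is 28.9 kcal/mol, a gap of 1.3 kcal/mol with the cyanomethyl member as the lower.

Going from B3LYP-D3(BJ)/def2-SVP to ωB97M-V/def2-TZVP, the barrier of the cyanomethyl member moves by +2.4 kcal/mol, that of the methoxymethyl member by +2.9 kcal/mol; the gap, the methoxymethyl member's barrier less the cyanomethyl member's, goes from +0.8 kcal/mol to +1.3 kcal/mol: a move of 0.5 kcal/mol.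

Taking the counted pairs of the class together, 350 pairs of 307 reactions, a barrier's move has a median size of 3.1 kcal/mol, a gap's move one of 0.5 kcal/mol, and eight of ten gaps move by no more than 0.9 kcal/mol; the order that is called at B3LYP-D3(BJ)/def2-SVP, in 237 pairs, stands at ωB97M-V/def2-TZVP in 192, is turned round in none and is too close to call in 45; this pair is one of those counted.

If a further pair of this class is in question, the gap at B3LYP-D3(BJ)/def2-SVP stands for the gap at ωB97M-V/def2-TZVP, give or take 0.9 kcal/mol in eight cases of ten; a barrier by itself moves by 3.1 kcal/mol in the median, at least twice as far as a gap (0.5 kcal/mol); how true either level is lies outside these numbers.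

Here the gap moves by 0.5 kcal/mol, which is within the allowance of 0.9 kcal/mol; at B3LYP-D3(BJ)/def2-SVP the two are too close to call; at ωB97M-V/def2-TZVP the cyanomethyl member has the lower barrier.

How often such an estimate holds was counted on some computed cases of the class; for further cases it may hold less often.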